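The forecaster could see the two molecules, the bonds that change and the level of the calculation. It could see no energy, no length and no charge. The step as drawn is this: `C[Si](C)(C)[C:4](=[O:8])[CH:9]=[C:1]=[O:5].C[C:6]#[CH:3]>>C[Si](C)(C)[c:4]1[o:8][c:6](C)[cH:3][c:1](=[O:5])[cH:9]1`. The step drawn here, read from left to right, is a [4+2] cycloaddition of an alpha-oxoketene with an alkyne to a 4H-pyran-4-one. Partner A is `C[Si](C)(C)[C:4](=[O:8])[CH:9]=[C:1]=[O:5]`, which bears C1, C4, O5, O8 and C9, and partner B is `[CH:3]#[C:6]C`, which bears C3 and C6.

Reading the drawing as I would at my desk, partner A carries the trimethylsilyl group on C4, and C4 also holds the carbonyl oxygen O8. C4 is joined through C9 to the ketene carbon C1, which holds O5. In partner B, C3 is the terminal alkyne carbon and C6 carries the methyl group. Two bonds form, C1-C3 and O8-C6. The old frame has to change as well: C4-C9 gains double-bond character, while C9-C1 and O8-C4 each drop to a single bond and C6-C3 drops from a triple to a double bond. The drawn product has a six-membered ring with one oxygen in it, and the silicon group stays attached to that ring.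

The forecaster reasoned that C1 would be very reactive and that O8 would be a soft terminus closing late. It expected a lopsided transition state from that, with C1-C3 close to bonded and O8-C6 still long. The forecaster guessed a length for each of these two bonds on that reasoning. The forecaster thought that partner B would react sluggishly, since an alkyne has to bend and one methyl group should help only a little. It guessed a figure for the barrier from that. The forecaster concluded that one bond largely formed and the other barely begun would give a central transition state overall.

The first thing I look at in the calculation is the pair of new bonds. The optimised saddle point has C1-C3 at 2.05 Å at the transition state. The forecast of 2.12 Å for C1-C3 was 0.07 Å too long, which counts as a hit. On the oxygen side the structure has O8-C6 at 2.31 Å. The forecast of 2.60 Å for O8-C6 was 0.29 Å too long. For scale, the path ends with C1-C3 at 1.47 Å at the product end of the path and O8-C6 at 1.36 Å.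

Lengths alone give only part of the story, and bond orders come next. By bond order is meant the Wiberg bond order in the IAO basis, by charge the IAO charge, at B3LYP-D3(BJ)/def2-SVP. How far have the new bonds come? The saddle point carries a C1-C3 bond order of 0.35 at the transition state and an O8-C6 bond order of 0.13. The frame of partner A shows a C4-C9 bond order of 1.23, a C9-C1 bond order of 1.43 and an O8-C4 bond order of 1.62. The alkyne bond and the ketene carbonyl show a C6-C3 bond order of 2.47 and a C1-O5 bond order of 1.93. C1-C3 has covered 32% of the way to its product bond order, and O8-C6 has covered 13% of the way to its product bond order. The two forming bonds have made 22% of their change in bond order on average. The blind forecast that the transition state would be central does not hold: the transition state is early. As for the course of the path, the path runs in one stage, and along the path C1-C3 changes before O8-C6.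

Which orbital pair is the closer one? The gap from the HOMO of partner B to the LUMO of partner A at B3LYP-D3(BJ)/def2-SVP, 5.8 eV, is smaller than the gap from the HOMO of partner A to the LUMO of partner B at B3LYP-D3(BJ)/def2-SVP, 7.6 eV. On charge, partner B has given up 0.18 e of charge at the transition state, and partner A has taken up 0.18 e of charge at the transition state.

That leaves the energy, the part a chemist planning a reaction asks about. What follows is electronic energy at ωB97M-V/def2-TZVP on geometries from B3LYP-D3(BJ)/def2-SVP in the gas phase wherever nothing else is named, with each barrier counted from the complex of the two partners. Across the whole step the calculation arrives at a -57.9 kcal/mol reaction energy in electronic energy between the minima at the two ends of the path at ωB97M-V/def2-TZVP//B3LYP-D3(BJ)/def2-SVP in the gas phase. What does it cost each partner to reach the saddle point, and what comes back? The 17.3 kcal/mol of electronic energy to distort partner A, the 8.8 kcal/mol of electronic energy to distort partner B and the electronic interaction energy of -14.3 kcal/mol between them add up to the barrier of 11.8 kcal/mol in electronic energy above the separated molecules at B3LYP-D3(BJ)/def2-SVP in the gas phase. The same method also gives an 18.6 kcal/mol barrier in electronic energy above the complex of the two partners at B3LYP-D3(BJ)/def2-SVP in the gas phase. Keep basis-set superposition in mind: with a double-zeta basis, partners that sit close use each other's basis functions, so the complex and the saddle point both come out a few kcal/mol too low relative to the separated molecules. Next comes the medium around the molecules. Going from the gas phase to the SMD (solvation model based on density) continuum model of toluene at B3LYP-D3(BJ)/def2-SVP, in electronic energy, raises the barrier, counted from the separated molecules, by 1.3 kcal/mol. Going from the gas phase to the SMD (solvation model based on density) continuum model of acetonitrile at B3LYP-D3(BJ)/def2-SVP, in electronic energy, raises the barrier, counted from the separated molecules, by 2.5 kcal/mol. Last comes a 24.6 kcal/mol barrier in electronic energy above the complex of the two partners at ωB97M-V/def2-TZVP//B3LYP-D3(BJ)/def2-SVP in the gas phase. The blind forecast of 24.0 kcal/mol for the barrier in electronic energy above the complex of the two partners at ωB97M-V/def2-TZVP//B3LYP-D3(BJ)/def2-SVP in the gas phase was 0.6 kcal/mol too low, which counts as a hit.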